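`O=[C:6]1O[CH:1]=[C:4](O)C[O:9]1`

Two bonds to make, C6-C1 and C4-O9, and one to break, C6-O9, in this reaction: `O=[C:6]1O[CH:1]=[C:4](O)C[O:9]1>>O=[C:6]1O[CH:1]1[C:4]1(O)C[O:9]1`. What changes in this step is this: a carbon-carbon bond forms, a carbon-oxygen bond forms, a carbon-oxygen bond breaks and a carbon-carbon double bond becomes a single bond; the class of this step holds steps that start from one molecule, taken from a public data set and computed anew, that share one pattern of such changes with it. In the steps of one class the same bonds change and the same ones share an atom; the members have at most 10 non-hydrogen atoms.

What are you looking at on the left? A six-membered ring, a cyclic carbonate. C6 carries the carbonyl oxygen and is bonded to two ring oxygens, O9 and an unlabelled one. That unlabelled oxygen is bonded to C1, which bears one hydrogen and stands in a double bond to C4, so the ring holds an enol. C4 bears a hydroxyl group and a methylene group, and the methylene carbon is bonded to O9, which closes the ring.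

What is new on the right? Two three-membered rings, joined by C4-C1, which is now a single bond. One holds C6, C1 and the unlabelled oxygen, closed by the new bond C6-C1; the other holds C4, O9 and the methylene carbon, closed by the new bond C4-O9. C6-O9 is lost, and C6 now bears the carbonyl oxygen, the unlabelled oxygen and C1. C4 bears the hydroxyl group, O9, the methylene carbon and C1. At the saddle point, C6, C1, C4 and O9 form a ring of four atoms.

The geometries come from B3LYP-D3(BJ)/def2-SVP; the barriers, electronic energies in the gas phase, count from the minimum at the reactant end of the path. This step's barrier reads 85.6 kcal/mol at M06-2X/def2-TZVP and 81.6 kcal/mol at ωB97M-V/def2-TZVP, a move by -4.0 kcal/mol. The 125 steps of its class computed alike show -2.7 kcal/mol in the median for that change, eight of ten between -3.8 kcal/mol and -1.8 kcal/mol: this step lies under the lower end of that span. For a next step of this class computed alike, add the class's median to its barrier at M06-2X/def2-TZVP and allow 1.1 kcal/mol either way for the barrier at ωB97M-V/def2-TZVP: of the steps counted, eight of ten or more bear that out. This step's own two misses: 4.0 kcal/mol with nothing added, 1.3 kcal/mol with the median added (82.9 kcal/mol against 81.6 kcal/mol); the second is outside the allowance. This step is one of the 125 steps counted.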